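What sits where, straight from the drawing: the methoxymethyl member is `COC/[CH:4]=[CH:7]/[CH:3]=[CH2:1].FC(F)C[CH:9]=[O:8]>>COC[C@H:4]1[CH:7]=[CH:3][CH2:1][C@@H:9](CC(F)F)[O:8]1`, and the 2-furyl member is `c1coc(/[CH:4]=[CH:7]/[CH:3]=[CH2:1])c1.FC(F)C[CH:9]=[O:8]>>FC(F)C[C@H:9]1[CH2:1][CH:3]=[CH:7][C@@H:4](c2ccco2)[O:8]1`. C1 is a bare methylene end in both dienes, and C3 and C7 carry only hydrogen. The aldehyde is `[O:8]=[CH:9]CC(F)F`: C9 is its carbonyl carbon, carrying a hydrogen and the difluoroethyl chain, and O8 is its carbonyl oxygen. Two bonds form, C1-C9 and C4-O8, so a six-membered ring closes. C1-C3, C7-C4 and C9-O8 drop to single bonds, and C3-C7 rises to a double bond.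

The one change sits on C4, an atom that gains a bond: a methoxymethyl group there in one member, a 2-furyl group in the other. In the methoxymethyl group a saturated carbon joins C4, and the ether oxygen is bonded to that carbon. In the 2-furyl group a carbon of the furyl ring joins C4.

The forecaster reasoned that C4 would take on positive character on the way to the transition state. It expected the 2-furyl group to spread that charge by conjugation, with the ring oxygen feeding electron density towards the diene terminus. The methoxymethyl group was thought to give only weak help at the reacting carbon. The forecaster also thought that conjugation would stabilise the starting 2-furyl diene and spend part of the advantage. It concluded that the 2-furyl member would have the lower barrier, by a gap that it estimated.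

Unless something else is named, barriers are counted from the separated molecules and given in electronic energy, in the gas phase, at ωB97M-V/def2-TZVP//B3LYP-D3(BJ)/def2-SVP. The blind forecast that the 2-furyl member would have the lower barrier does not hold: the barrier in electronic energy above the separated molecules at ωB97M-V/def2-TZVP//B3LYP-D3(BJ)/def2-SVP in the gas phase for the methoxymethyl member, 21.3 kcal/mol, is lower than that for the 2-furyl member, 22.6 kcal/mol. On the size of the gap, the blind forecast of 3.0 kcal/mol for the gap by which the 2-furyl member would lie below the other, both barriers taken in electronic energy above the separated molecules at ωB97M-V/def2-TZVP//B3LYP-D3(BJ)/def2-SVP in the gas phase, came out 4.3 kcal/mol too large. Between the two members, the barrier in electronic energy above the separated molecules at ωB97M-V/def2-TZVP//B3LYP-D3(BJ)/def2-SVP in the gas phase of the methoxymethyl member lies 1.3 kcal/mol below that of the 2-furyl member.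

Now the transition states. Charges are IAO charges and bond orders are Wiberg bond orders in the IAO basis, at B3LYP-D3(BJ)/def2-SVP. The group stands on C4. The next bond to ask about is C4-O8. C1-C9 is further along than C4-O8 at the transition state of the methoxymethyl member, and at the transition state of the 2-furyl member, C4-O8 is less advanced than C1-C9. The two members are about the same in the mean share of their change in bond order that the two forming bonds have made, the charge on C1 and the charge on C9, all at the transition state. On how evenly the two new bonds change, the synchronicity at the transition state of the 2-furyl member, 0.59, is smaller than that at the transition state of the methoxymethyl member, 0.79. At the two ends of C4-O8, the charge on C4 at the transition state of the methoxymethyl member, 0.01 e, is more positive than that at the transition state of the 2-furyl member, -0.03 e, and the charge on O8 at the transition state of the 2-furyl member, -0.52 e, is more negative than that at the transition state of the methoxymethyl member, -0.49 e.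

The step ends at `COC[C@H]1C=CC[C@@H](CC(F)F)O1` for the methoxymethyl member and at `FC(F)C[C@H]1CC=C[C@@H](c2ccco2)O1` for the 2-furyl member. For these two ends, the reaction energy in electronic energy between the separate, relaxed molecules of the two sides at ωB97M-V/def2-TZVP//B3LYP-D3(BJ)/def2-SVP in the gas phase for the 2-furyl member, -25.4 kcal/mol, is higher than that for the methoxymethyl member, -30.7 kcal/mol. Last, a second look at the barriers: the barrier in electronic energy above the separated molecules at B3LYP-D3(BJ)/def2-SVP in the gas phase for the methoxymethyl member, 14.3 kcal/mol, is lower than that for the 2-furyl member, 16.3 kcal/mol.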